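`C[C:7]1=[CH:6][CH2:3][CH:9]=[C:5](Br)[CH2:1]1`

Groups at the reacting atoms, straight from the drawing: methyl sits on C7, bromine sits on C5, and those two carbons flank C1 in `C[C:7]1=[CH:6][CH2:3][CH:9]=[C:5](Br)[CH2:1]1>>C[c:7]1[cH:6][cH:3][cH:9][c:5](Br)[cH:1]1.[H][H]`. The step drawn here, read from left to right, is a loss of dihydrogen from a cyclohexa-1,4-diene to an arene. The reactant is a six-membered carbon ring with two double bonds. Its two methylene carbons are C1 and C3, across the ring from each other. C3 stands between C6 and C9, each with one hydrogen. H1 leaves C1 and H3 leaves C3: C1-H1 and H3-C3 break, and H3-H1 forms, which gives dihydrogen as the second product. C3-C6, C3-C9, C7-C1 and C1-C5, single in the reactant, gain double-bond character. C6-C7 and C5-C9, drawn double in the reactant, become ring bonds of the arene. That arene is a benzene ring with the methyl group and the bromine meta to each other. As its zero a barrier has the reactant at its lowest located minimum; no structure was relaxed in a solvent model: each such model acts on the gas-phase geometries as they are; the level is B3LYP-D3(BJ)/def2-SVP throughout, and the kind of energy is electronic. For this step the calculation gives a barrier of 48.9 kcal/mol in the gas phase and of 48.8 kcal/mol in a conductor-like polarizable continuum model of toluene; the shift with the change of medium is -0.1 kcal/mol. In the class as counted, 117 steps, eight of ten shifts lie from -0.3 kcal/mol to -0.1 kcal/mol, around a median of -0.2 kcal/mol; this step belongs to those counted and lies at the upper edge of that span. As for a further step of this class, to get the barrier in the conductor-like model of toluene, take 0.2 kcal/mol off the one in the gas phase, the margin being 0.1 kcal/mol, the span's greatest distance from the median; that margin is on the change of medium alone. This step's barrier by the rule is 48.9 kcal/mol less 0.2 kcal/mol, which is 48.7 kcal/mol; the calculation in the conductor-like model of toluene gives 48.8 kcal/mol, so that 0.1 kcal/mol lies between the two, inside the margin; the barrier in the gas phase, left as it is, lies just as far from the value computed in the conductor-like model of toluene, 0.1 kcal/mol.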